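Groups first, as drawn in `COC[C-:3]([CH:9]=[CH2:1])[N+:2]#[C:7]C>>COC[C:3]1=[CH:9][CH2:1][C:7](C)=[N:2]1`: a methyl group sits on C7, C1 is the open methylene end of the vinyl group, and that vinyl group shares C3 with a methoxymethyl group. The step drawn here, read from left to right, is a 1,5-electrocyclisation of a C-vinyl nitrile ylide. Left side, for my notes: `[CH2:1]=[CH:9][C-:3](COC)[N+:2]#[C:7]C` is one open-chain molecule, with a formal minus charge on C3, a formal plus charge on N2, and a triple bond between N2 and C7. Right side: `COC[C:3]1=[CH:9][CH2:1][C:7](C)=[N:2]1` is again one molecule, now a five-membered ring with one nitrogen and four carbons, and it carries no formal charges. Two arms leave C3, one running through C9 to C1 and the other through N2 to C7, and their ends meet. C7-C1 is the one new bond, and it closes the ring. No bond is lost outright. C7-N2 goes from triple to double as drawn, C9-C1 drops to a single bond, and C3-C9 rises to a double bond. Both reaction energies are taken between the reactant and the product, each at its lowest located minimum, the reactant side's energy being taken off the product side's; the class is one in which one molecule becomes another; the level is B3LYP-D3(BJ)/def2-SVP in the gas phase, for geometries and harmonic frequencies too; each species counts as an ideal gas at 1 atm, 298.15 K. This step's reaction energy is -41.2 kcal/mol in electronic energy and -38.6 kcal/mol in free energy: a correction of +2.6 kcal/mol. By itself the entropy term is +2.0 kcal/mol: no molecule is gained or lost, so little free motion is traded for vibration or back; the remaining +0.6 kcal/mol of the correction comes from zero-point energy and thermal enthalpy. For the 14,077 computed steps of whatever class in which one molecule becomes another, the largest with 26 non-hydrogen atoms, the middle one of the corrections is 0.0 kcal/mol; four in five stay between -1.7 kcal/mol and +2.8 kcal/mol; without a class to go by, the estimate is the electronic reaction energy itself, give or take 2.8 kcal/mol. Within the class, over 99 counted steps, the correction has its median at +3.4 kcal/mol; +2.6 kcal/mol to +4.0 kcal/mol holds four of five; this step lies at the lower end of that range. With the class known, add 3.4 kcal/mol to a further step's electronic reaction energy to get the one in free energy, with a margin of 0.8 kcal/mol, as far as that range reaches from the median; the two margins come from how far the corrections scatter; the error of the level itself is in neither. Worked on this step, the rule by the count of molecules keeps -41.2 kcal/mol; computed: -38.6 kcal/mol; 2.6 kcal/mol apart, inside the count's margin of 2.8 kcal/mol. With the class's median instead, -41.2 kcal/mol plus 3.4 kcal/mol makes -37.8 kcal/mol, 0.8 kcal/mol away from the computed -38.6 kcal/mol, inside the class's margin of 0.8 kcal/mol; on this step the class's rule is the closer of the two. This step's electronic reaction energy is better taken from ωB97M-V/def2-TZVP, which on the same geometries gives -51.5 kcal/mol.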